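A: The forecaster thought at once of an oxygen walking across the imine. In `C[C:9](C)=[N:1][C:6](=O)[O:8]N` the atom O8 is attached to the carbonyl carbon C6, and in `C[C:9](C)([N:1]=[C:6]=O)[O:8]N` it is attached to C9, the carbon that bears the two methyl groups.

B: Spell out the bonds as drawn.

A: C9-O8 forms. C6-O8 breaks. N1 links C9 and C6 throughout, so the reacting atoms O8, C6, N1 and C9 close a ring of four atoms at the transition state. What remains on C6 is the isocyanate group of the product.

B: What did the forecaster make of such a ring?

A: The forecaster reasoned that a shift through four centres is poorly set up in orbital terms and should cost a good deal. It thought that several features would soften this. The aminooxy oxygen was expected to leave the carbonyl carbon readily, helped by the lone pair of the neighbouring nitrogen. The forecaster argued that the two methyl groups would steady positive charge building on C9. It reasoned that the acyl fragment would gain from turning into an isocyanate. The forecaster concluded that a heterolytic tinge should bring the barrier below that of a purely neutral shift of this kind.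

B: And the geometry?

A: The forecaster expected the acyl fragment to relax strongly toward the isocyanate and the new bond to the tertiary carbon to form reluctantly. Both partial bonds should then be stretched, in the forecaster's view, the forming one the longer of the two. With the charge redistribution only partly done, the forecaster judged that the transition state would sit midway.

B: Then take the geometry as the starting point. How long is the new contact at the saddle point?

A: The calculation gives a C9-O8 distance of 1.91 Å at the transition state, against a C9-O8 distance of 1.43 Å at the product end of the path. On that length: the blind forecast of 2.10 Å for C9-O8 at the transition state came out 0.19 Å too long.

B: And the bond that oxygen gives up?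

A: It starts from a C6-O8 distance of 1.36 Å at the reactant end of the path. The calculation then gives a C6-O8 distance of 1.64 Å at the transition state. On that length: the forecast of 1.90 Å for C6-O8 came out 0.26 Å too long.

B: Lengths alone say nothing about how far each bond has come. Which measure do you use?

A: A word on definitions: charges are IAO charges and bond orders are Wiberg bond orders in the IAO basis. By that measure the saddle point has C9-O8 with a bond order of 0.41 at the transition state and C6-O8 with a bond order of 0.58.

B: What about the two bonds to N1?

A: The calculation shows C9-N1 with a bond order of 1.25 and C6-N1 with a bond order of 1.47.

B: Put the oxygen bonds on a scale of progress.

A: In the calculation C9-O8 stands at 43% of its change in bond order, and C6-O8 stands at 45% of its change in bond order. The calculation also gives a synchronicity of 0.98 at the transition state, and along the path the bonds change in one stage.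

B: Where does that place the saddle point on the path?

A: On its position: the blind forecast that the transition state would be central holds: the saddle point is central.

B: Now the energies. State the convention.

A: For the energies, what follows is electronic energy at B3LYP-D3(BJ)/def2-SVP in the gas phase wherever nothing else is named, with each barrier counted from the minimum at the reactant end of the path. Between the two ends the calculation gives a reaction energy of -1.5 kcal/mol in electronic energy between the minima at the two ends of the path at B3LYP-D3(BJ)/def2-SVP in the gas phase.

B: How high is the climb with the other functionals?

A: One single-point calculation gives a 41.9 kcal/mol barrier in electronic energy above the minimum at the reactant end of the path at M06-2X/def2-TZVP//B3LYP-D3(BJ)/def2-SVP in the gas phase. The other gives a 39.8 kcal/mol barrier in electronic energy above the minimum at the reactant end of the path at ωB97M-V/def2-TZVP//B3LYP-D3(BJ)/def2-SVP in the gas phase.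

B: And with the method that gave the geometries?

A: There the calculation gives a 37.5 kcal/mol barrier in electronic energy above the minimum at the reactant end of the path at B3LYP-D3(BJ)/def2-SVP in the gas phase. On the barrier: the blind forecast of 32.0 kcal/mol for the barrier in electronic energy above the minimum at the reactant end of the path at B3LYP-D3(BJ)/def2-SVP in the gas phase came out 5.5 kcal/mol too low.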